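`O[CH:4]=[O:3].C/[CH:8]=[C:5](/C)N`

Student: When I quote a barrier for this ring closure, how far does the number depend on the level that I name with it?

Tutor: Begin with the bonds. Two new bonds have to be made: C8-C4 forms, and C5-O3 forms. In `O[CH:4]=[O:3]` the atoms C4 and O3 are joined by a double bond, and in `C/[CH:8]=[C:5](/C)N` so are C5 and C8. In the product `C[C@H:8]1[C@H:4](O)[O:3][C@@:5]1(C)N` these four atoms are linked in a ring, so C4-O3 drops to a single bond and C5-C8 drops to a single bond as well. No bond is broken outright. At the saddle point the reacting atoms form a ring of four atoms.

Now to the energies, and a convention has to come in front of them: the level is B3LYP-D3(BJ)/def2-SVP in the gas phase and the energies are given in electronic energy, unless something else is named; a barrier is counted from the separated molecules. The saddle point and the minima on both sides of it were optimised at that level alone; every other level is a single point on those structures. What does the geometry's own level give for the climb? The calculation finds a barrier in electronic energy above the separated molecules at B3LYP-D3(BJ)/def2-SVP in the gas phase that comes to 30.6 kcal/mol.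

What remains of this number when the dispersion term is left out? On the same structures there is a barrier in electronic energy above the separated molecules at B3LYP/def2-SVP//B3LYP-D3(BJ)/def2-SVP in the gas phase that comes to 36.1 kcal/mol. As for the difference between these two, at B3LYP-D3(BJ)/def2-SVP, in electronic energy, the D3(BJ) dispersion term lowers the barrier, counted from the separated molecules, by 5.5 kcal/mol.

Which barrier comes with another level that also has another basis set? Here the result is a barrier in electronic energy above the separated molecules at M06-2X/def2-TZVP//B3LYP-D3(BJ)/def2-SVP in the gas phase that comes to 32.9 kcal/mol. For the shift, set against B3LYP-D3(BJ)/def2-SVP, M06-2X/def2-TZVP//B3LYP-D3(BJ)/def2-SVP raises the barrier, counted from the separated molecules, by 2.2 kcal/mol, both in electronic energy in the gas phase.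

And the remaining level? It yields a barrier in electronic energy above the separated molecules at ωB97M-V/def2-TZVP//B3LYP-D3(BJ)/def2-SVP in the gas phase that comes to 31.1 kcal/mol. For this one, set against B3LYP-D3(BJ)/def2-SVP, ωB97M-V/def2-TZVP//B3LYP-D3(BJ)/def2-SVP moves the barrier, counted from the separated molecules, by 0.4 kcal/mol, which counts as about the same, both in electronic energy in the gas phase.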